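Two new bonds have to be made in `CS(=O)(=O)[N:7]=[N+:5]=[N-:4].CC(C)(C)OC[C:1]#[CH:8]>>CC(C)(C)OC[c:1]1[n:4][n:5][n:7](S(C)(=O)=O)[cH:8]1`: N7-C8 and N4-C1. No bond breaks outright: C8-C1, a triple bond on the left, remains as a ring bond on the right, and N5-N4 remains as a ring bond too. The step drawn here, read from left to right, is a 1,3-dipolar cycloaddition of an azide to an alkyne. N7 carries the methanesulfonyl group and C1 carries the tert-butoxymethyl side chain, while C8 keeps its hydrogen. The product holds a five-membered ring of C1, N4, N5, N7 and C8.

How high is the saddle point between these two sides, and how far does that number differ from one level of theory to another? The saddle point and the minima on both sides were optimised at B3LYP-D3(BJ)/def2-SVP, and each further level in this discussion is a single point on those geometries. The comparison covers this one saddle point and nothing beyond it. What follows is electronic energy at B3LYP-D3(BJ)/def2-SVP in the gas phase wherever nothing else is named, with each barrier counted from the separated molecules. The optimised saddle point carries a barrier in electronic energy above the separated molecules at B3LYP-D3(BJ)/def2-SVP in the gas phase that comes to 12.3 kcal/mol. Between the two sides stands a -70.4 kcal/mol reaction energy in electronic energy between the separate, relaxed molecules of the two sides at B3LYP-D3(BJ)/def2-SVP in the gas phase.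

The first single point removes the dispersion term and keeps the basis set. The calculation there yields a barrier in electronic energy above the separated molecules at B3LYP/def2-SVP//B3LYP-D3(BJ)/def2-SVP in the gas phase that comes to 18.4 kcal/mol, with a -63.7 kcal/mol reaction energy in electronic energy between the separate, relaxed molecules of the two sides at B3LYP/def2-SVP//B3LYP-D3(BJ)/def2-SVP in the gas phase. At B3LYP-D3(BJ)/def2-SVP, in electronic energy, the D3(BJ) dispersion term lowers the barrier, counted from the separated molecules, by 6.1 kcal/mol.

What, then, of ωB97X-D/def2-SVP, which keeps that basis set under a different name of method? This single point delivers a barrier in electronic energy above the separated molecules at ωB97X-D/def2-SVP//B3LYP-D3(BJ)/def2-SVP in the gas phase that comes to 16.6 kcal/mol, with a -77.0 kcal/mol reaction energy in electronic energy between the separate, relaxed molecules of the two sides at ωB97X-D/def2-SVP//B3LYP-D3(BJ)/def2-SVP in the gas phase. In electronic energy in the gas phase, the change from B3LYP-D3(BJ)/def2-SVP to ωB97X-D/def2-SVP//B3LYP-D3(BJ)/def2-SVP raises the barrier, counted from the separated molecules, by 4.3 kcal/mol.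

And M06-2X/def2-TZVP, where method and basis set both differ from those of the geometry's own level? Here the computed values are a barrier in electronic energy above the separated molecules at M06-2X/def2-TZVP//B3LYP-D3(BJ)/def2-SVP in the gas phase that comes to 21.1 kcal/mol and a -64.6 kcal/mol reaction energy in electronic energy between the separate, relaxed molecules of the two sides at M06-2X/def2-TZVP//B3LYP-D3(BJ)/def2-SVP in the gas phase. In electronic energy in the gas phase, the change from B3LYP-D3(BJ)/def2-SVP to M06-2X/def2-TZVP//B3LYP-D3(BJ)/def2-SVP raises the barrier, counted from the separated molecules, by 8.8 kcal/mol.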